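The forecaster could see this much, the structures and the bonds that change: `S1(=O)(N(CC(C([O-:3])=O)=C)C(c2c1cccc2)=O)=O.C=C[CH2:4][Br:8]>>c1c2c(C(N(CC(=C)C([O:3][CH2:4]C=C)=O)S2(=O)=O)=O)ccc1.[Br-:8]`. It could see no computed energy and no computed length. In kind, the step is a displacement of halide from an alkyl halide by a carboxylate.

What can be read from the drawing alone? The substrate carries its negative charge on the carboxylate, and O3 is one of the two oxygens there. The allyl bromide has C4 bonded to Br8 and to the vinyl group. O3-C4 forms and C4-Br8 breaks, which leaves an ester and bromide.

What would someone with only this drawing say about the height of the barrier? The forecaster reasoned that a primary carbon like C4 should be easy to reach. It thought the vinyl group should help at the saddle point, and it thought bromide a good leaving group. The forecaster judged the carboxylate a fairly weak nucleophile, and it assumed the sulfonyl imide unit would reduce its charge density further. The forecaster argued that moving charge from two oxygens onto bromine should cost some energy. It expected the free energy to lie slightly above the electronic barrier, since the ordered transition state should lose soft motions.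

And the two bonds at the transition state? The forecaster expected a clearly exothermic step, and it inferred a somewhat early transition state. It expected C4-Br8 to be moderately stretched, and it expected O3-C4 to remain long beside a finished ester bond.

What, then, has to be checked, and against what? A neural network potential named OrbMol v2 supplied both geometries and energies. Here gas-phase free energy (298 K and 1 atm, low modes after Grimme) is meant, counted from the complex of the two partners, save where noted.

How high does the barrier lie? The computation gives a barrier of 13.8 kcal/mol. The blind guess of 13.0 kcal/mol for the barrier ended up 0.8 kcal/mol too low. The path began from a single starting conformer.

The bonds need their own measure. For them, Wiberg bond orders and charges were computed with GFN2-xTB.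

What shape do O3, C4 and Br8 take? The optimised structure shows an angle O3-C4-Br8 of 166° in the transition state.

How much has the breaking bond stretched? The answer needs a reference, and the computed one is a C4-Br8 distance of 1.99 Å at the reactant end. Against that stand a bond order of 0.49 for C4-Br8 at the saddle point and a C4-Br8 distance of 2.46 Å in the transition structure. The guess of 2.36 Å for C4-Br8 was 0.10 Å too short.

The forming bond needs a reference too, and here it is an O3-C4 distance of 1.45 Å at the end of the path. Beside this number go a bond order of 0.28 for O3-C4 at the saddle and an O3-C4 distance of 2.08 Å at the transition state. As for the forming bond, the forecast of 2.03 Å for O3-C4 was 0.05 Å too short. The potential stands in for ωB97M-V in def2-TZVPD.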